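A: The bonds to settle are in this step: `C[N+:7](=[CH2:4])[CH-:8][C:6]1=[C:9]([CH3:2])CCCC1>>C[N:7]([CH3:4])/[CH:8]=[C:6]1/CCCC[C:9]1=[CH2:2]`. H2-C2 has to break and H2-C4 has to form.

B: What else changes between the two drawings?

A: C2-C9 rises to a double bond and C6-C8 rises to a double bond, while C9-C6 and N7-C4 each drop to a single bond.

B: And what sits on the reacting atoms?

A: C2 is the methyl carbon on C9, and C4 is the methylene end on the positively charged N7. C8 carries the formal negative charge and links N7 to C6. The reactant also holds a six-membered carbon ring. As drawn, from left to right, this step is a [1,6] shift of hydrogen from a methyl group, cis to the dipole on the far carbon of the vinyl group, to the methylene end of a vinyl azomethine ylide, giving an N-methyl-1-aminodiene.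

B: How long are the two bonds to H2 at the saddle point?

A: The reactant has H2-C2 measuring 1.12 Å at the reactant end of the path. The optimised transition state has 1.53 Å for H2-C4 and 1.27 Å for H2-C2 at the transition state. The product has H2-C4 measuring 1.11 Å at the product end of the path.

B: How far has each of them come?

A: Bond orders are Wiberg bond orders in the IAO basis and charges are IAO charges, at B3LYP-D3(BJ)/def2-SVP. H2-C4 stands at 33% of its change in bond order at the transition state, and H2-C2 stands at 34% of its change in bond order. H2-C2 and H2-C4 are about equally far along at the transition state, with a synchronicity of 0.98 at the transition state.

B: Where does that place the saddle point, and what shape has the path?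

A: The transition state is early, and the path runs in one stage.

B: What of the carbon skeleton at that point?

A: Around C9 the transition state has a C2-C9 bond order of 1.26 at the transition state and a C9-C6 bond order of 1.42. Toward the nitrogen it has a C6-C8 bond order of 1.38 and an N7-C4 bond order of 1.23.

B: What charge does H2 carry on its way across, and what charge do the two carbons carry?

A: H2 shows a charge of 0.13 e on H2 at the reactant end of the path and a charge of 0.13 e on H2 at the transition state. The carbon it leaves has a charge of -0.39 e on C2 at the reactant end of the path and a charge of -0.38 e on C2 at the transition state. The carbon receiving it has a charge of -0.35 e on C4 at the reactant end of the path and a charge of -0.31 e on C4 at the transition state.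

B: How high is the climb?

A: Unless the sentence names something else, read every energy as free energy (low modes after Grimme, 1 M) at ωB97M-V/def2-TZVP on geometries from B3LYP-D3(BJ)/def2-SVP in the gas phase and every barrier as measured from the reactant at its lowest located minimum. The calculation gives a 10.5 kcal/mol barrier in free energy (low modes after Grimme, 1 M) above the reactant at its lowest located minimum at ωB97M-V/def2-TZVP//B3LYP-D3(BJ)/def2-SVP in the gas phase.

B: And where does the step end?

A: It closes with a -22.7 kcal/mol reaction energy in free energy (low modes after Grimme, 1 M) between the reactant and the product, each at its lowest located minimum at ωB97M-V/def2-TZVP//B3LYP-D3(BJ)/def2-SVP in the gas phase.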